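The bonds at stake carry their labels in `N[NH:7][CH:6]1O[CH:5]1[CH:9]=[CH2:4]>>N/[N:7]=[CH:6]\O/[CH:5]=[CH:9]/[CH3:4]`. C4-H7 forms. N7-H7 breaks. C6-C5 breaks as well. The steps classed with this one are steps that start from one molecule, taken from two public data sets and computed anew; they share one pattern of bonds with it: a carbon-hydrogen bond forms, a carbon-carbon bond breaks, a hydrogen-nitrogen bond breaks, a carbon-carbon single bond becomes a double bond, a carbon-nitrogen single bond becomes a double bond and a carbon-carbon double bond becomes a single bond. For the class it counts which bonds change and which of them share an atom, nothing else in the molecule; no member has more than 10 non-hydrogen atoms.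

The starting material is an epoxide, a three-membered ring of C5, C6 and one oxygen. C6 carries one hydrogen and the hydrazine chain, attached through N7, which bears H7 and ends in a terminal amino group. C5 carries one hydrogen and a vinyl group, with C9 as its inner carbon and C4 as its methylene end. Reading across the arrow, H7 leaves N7 and ends up on C4. The ring opens when C6-C5 breaks, and the oxygen is then the sole link between C5 and C6. C6-N7 rises to a double bond and C5-C9 rises to a double bond, and C4-C9 drops to a single bond. The product is an open chain with no ring: C4 is a methyl group with the former H7 among its three hydrogens, C5 and C9 form an enol ether unit, and C6 and N7 form a hydrazone unit in which N7 bears no hydrogen.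

Geometries from B3LYP-D3(BJ)/def2-SVP; on them electronic energies in the gas phase, barriers from the minimum at the reactant end of the path. 45.1 kcal/mol at B3LYP/def2-SVP, 42.8 kcal/mol at B3LYP-D3(BJ)/def2-SVP: this step's barrier moves by -2.3 kcal/mol between the two. In its class, 62 steps computed alike, the same change comes to -0.8 kcal/mol in the median and to between -1.5 kcal/mol and -0.2 kcal/mol in eight of ten: this step lies under the lower end of that span. Take the barrier at B3LYP/def2-SVP of a next step computed alike and add the median of its class; the barrier at B3LYP-D3(BJ)/def2-SVP should lie within 0.7 kcal/mol of that: eight of ten or more of the counted steps lay inside. Left as it stands, this step's 45.1 kcal/mol at B3LYP/def2-SVP lies 2.3 kcal/mol from its barrier at B3LYP-D3(BJ)/def2-SVP; adding the median gives 44.3 kcal/mol and leaves 1.5 kcal/mol: outside the allowance. The 62 steps counted include this step.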